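Which bonds have to be made and broken in `CC(=O)/[CH:9]=[N+:7](/C)[CH2-:3].N#C/[CH:1]=[CH:4]/C#N>>CC(=O)[C@@H:9]1[N:7](C)[CH2:3][C@H:4](C#N)[C@H:1]1C#N`? As drawn, from left to right, this step is a 1,3-dipolar cycloaddition of an azomethine ylide to an alkene. C9-C1 and C3-C4 are the two new bonds. The C1-C4 double bond drops to a single bond, and no bond is drawn as breaking.

What does the ylide bring to these bonds? In `CC(=O)/[CH:9]=[N+:7](/C)[CH2-:3]`, C9, N7 and C3 make up a chain of three atoms. C3 is a methylene end with a formal negative charge, joined to N7 by a single bond. N7 has a formal positive charge, bears a methyl group and has a double bond to C9. C9 bears one hydrogen and an acetyl group.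

What does the alkene bring? In `N#C/[CH:1]=[CH:4]/C#N`, C1 and C4 are joined by a double bond. Each of the two carbons bears one hydrogen and one cyano group, and the two cyano groups stand trans across the double bond as drawn.

Which end of the chain meets which alkene carbon? C9, the carbon with the acetyl group, is joined to C1. C3, the methylene end, is joined to C4.

What is new in the product? `CC(=O)[C@H:9]1[C@H:1](C#N)[C@@H:4](C#N)[CH2:3][N:7]1C` holds a five-membered ring with one nitrogen, a pyrrolidine. The formal charges are gone: N7 is a neutral ring nitrogen with three single bonds, one of them to its methyl group. C3 is now a ring methylene, C9 bears the acetyl group, and the cyano groups stand on the neighbouring ring atoms C1 and C4. C9, C1 and C4 are all drawn as stereocentres.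

Geometries from B3LYP-D3(BJ)/def2-SVP; on them electronic energies in the gas phase, barriers from the complex of the two partners. The two molecules first bind to a complex that lies 2.9 kcal/mol below them at B3LYP/def2-SVP; from the separated molecules the saddle point stands at 2.1 kcal/mol: the barriers here count from the complex, where the climb starts. Keep basis-set superposition in mind: with a double-zeta basis, partners that sit close use each other's basis functions, so the complex and the saddle point both come out a few kcal/mol too low relative to the separated molecules.

From B3LYP/def2-SVP to B3LYP-D3(BJ)/def2-SVP this step's barrier goes from 5.0 kcal/mol to 3.2 kcal/mol: by -1.8 kcal/mol. Its class, 308 steps computed alike, has a median of -2.1 kcal/mol for that change, with eight of ten from -3.2 kcal/mol to -1.3 kcal/mol: this step lies inside that span. A next step of this class computed alike: its barrier at B3LYP/def2-SVP plus the class's median, give or take 1.1 kcal/mol, is what to expect at B3LYP-D3(BJ)/def2-SVP: it held in eight of ten or more of these steps. This step's own sum, 2.9 kcal/mol, misses its barrier at B3LYP-D3(BJ)/def2-SVP by 0.3 kcal/mol: within the allowance; without the median added the miss is 1.8 kcal/mol; this step is one of the 308 steps counted.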